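`COCC(C)(C)[C@:3]1([Cl:6])[N:9]=[N:5]1`

The drawing has two bonds to break, C3-N9 and C3-N5, and none to make: `COCC(C)(C)[C@:3]1([Cl:6])[N:9]=[N:5]1>>COCC(C)(C)[C:3][Cl:6].[N:9]#[N:5]`. On the left, C3, N9 and N5 make a ring of three atoms, with N9-N5 drawn as a double bond; on the right, the two nitrogens stand apart as a molecule with a triple bond. C3 carries Cl6 and a quaternary carbon with two methyl groups and a methoxymethyl group, and on the right it keeps those two neighbours. As drawn, from left to right, this step is a loss of dinitrogen from a diazirine to a carbene.

What has to be known? How high does the saddle point between these two sides lie, and what does the reaction energy come to? A sceptic adds a third question: how far does each number differ from level to level? The saddle point and the minima on both sides were optimised at B3LYP-D3(BJ)/def2-SVP, and each further level here is a single point on those geometries. The level here is B3LYP-D3(BJ)/def2-SVP in the gas phase and the kind of energy electronic energy, save where another is named; a barrier is measured from the reactant at its lowest located minimum. For the barrier, the calculation gives a barrier of 35.4 kcal/mol in electronic energy above the reactant at its lowest located minimum at B3LYP-D3(BJ)/def2-SVP in the gas phase. Between the two sides, it returns a reaction energy in electronic energy between the separate, relaxed molecules of the two sides at B3LYP-D3(BJ)/def2-SVP in the gas phase that comes to 16.3 kcal/mol.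

What happens if the functional stays and the basis set changes? The level to ask is B3LYP-D3(BJ)/6-31G(d). Its single point yields a barrier of 33.6 kcal/mol in electronic energy above the reactant at its lowest located minimum at B3LYP-D3(BJ)/6-31G(d)//B3LYP-D3(BJ)/def2-SVP in the gas phase. How far is that from the number just given? In electronic energy in the gas phase, the change from B3LYP-D3(BJ)/def2-SVP to B3LYP-D3(BJ)/6-31G(d)//B3LYP-D3(BJ)/def2-SVP lowers the barrier, counted from the reactant at its lowest located minimum, by 1.8 kcal/mol. And the two sides? Here the calculation has a reaction energy in electronic energy between the separate, relaxed molecules of the two sides at B3LYP-D3(BJ)/6-31G(d)//B3LYP-D3(BJ)/def2-SVP in the gas phase that comes to 16.9 kcal/mol.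

Now the basis set of the geometry's own level returns and the functional changes. Does the barrier stay where it was at PBE0-D3(BJ)/def2-SVP? This single point comes out with a barrier of 41.9 kcal/mol in electronic energy above the reactant at its lowest located minimum at PBE0-D3(BJ)/def2-SVP//B3LYP-D3(BJ)/def2-SVP in the gas phase. Set beside the geometry's own level, in electronic energy in the gas phase, the change from B3LYP-D3(BJ)/def2-SVP to PBE0-D3(BJ)/def2-SVP//B3LYP-D3(BJ)/def2-SVP raises the barrier, counted from the reactant at its lowest located minimum, by 6.5 kcal/mol. For the two sides, it has a reaction energy in electronic energy between the separate, relaxed molecules of the two sides at PBE0-D3(BJ)/def2-SVP//B3LYP-D3(BJ)/def2-SVP in the gas phase that comes to 25.2 kcal/mol.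

The next level to question is ωB97X-D/def2-SVP. Its answer for the saddle point is a barrier of 42.5 kcal/mol in electronic energy above the reactant at its lowest located minimum at ωB97X-D/def2-SVP//B3LYP-D3(BJ)/def2-SVP in the gas phase. What is the shift? In electronic energy in the gas phase, the change from B3LYP-D3(BJ)/def2-SVP to ωB97X-D/def2-SVP//B3LYP-D3(BJ)/def2-SVP raises the barrier, counted from the reactant at its lowest located minimum, by 7.1 kcal/mol. The two sides then stand at a reaction energy in electronic energy between the separate, relaxed molecules of the two sides at ωB97X-D/def2-SVP//B3LYP-D3(BJ)/def2-SVP in the gas phase that comes to 19.5 kcal/mol.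

Two levels remain, and each differs from the geometry's own in both functional and basis set. What does M06-2X/def2-TZVP say? It yields a barrier of 37.6 kcal/mol in electronic energy above the reactant at its lowest located minimum at M06-2X/def2-TZVP//B3LYP-D3(BJ)/def2-SVP in the gas phase. And the shift? In electronic energy in the gas phase, the change from B3LYP-D3(BJ)/def2-SVP to M06-2X/def2-TZVP//B3LYP-D3(BJ)/def2-SVP raises the barrier, counted from the reactant at its lowest located minimum, by 2.2 kcal/mol. The two sides stand at a reaction energy in electronic energy between the separate, relaxed molecules of the two sides at M06-2X/def2-TZVP//B3LYP-D3(BJ)/def2-SVP in the gas phase that comes to 12.2 kcal/mol.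

That leaves ωB97M-V/def2-TZVP, with the same questions to put. The saddle point there comes out with a barrier of 35.5 kcal/mol in electronic energy above the reactant at its lowest located minimum at ωB97M-V/def2-TZVP//B3LYP-D3(BJ)/def2-SVP in the gas phase. As for the shift, in electronic energy in the gas phase, the change from B3LYP-D3(BJ)/def2-SVP to ωB97M-V/def2-TZVP//B3LYP-D3(BJ)/def2-SVP moves the barrier, counted from the reactant at its lowest located minimum, by 0.1 kcal/mol, which counts as about the same. The last number to ask for is a reaction energy in electronic energy between the separate, relaxed molecules of the two sides at ωB97M-V/def2-TZVP//B3LYP-D3(BJ)/def2-SVP in the gas phase that comes to 10.0 kcal/mol.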